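`CC(C)C[C:8](=[O:4])[SiH3:5]`

Which bonds have to be made and broken between Si5, O4 and C8 in `CC(C)C[C:8](=[O:4])[SiH3:5]>>CC(C)C[C:8][O:4][SiH3:5]`?

As drawn, from left to right, this step is a 1,2-shift of silicon from carbon to oxygen in an acylsilane.

The bond to be made is Si5-O4, a new bond between the silicon and the carbonyl oxygen. The bond to be broken is Si5-C8, which joins that same silicon to the carbonyl carbon. Both of these bonds end at Si5, and their other ends, O4 and C8, are bonded to each other in the reactant. The silicon therefore leaves one end of an existing bond and arrives at its other end. That existing bond also changes: C8-O4 drops to a single bond.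

What does each reacting atom bear in the reactant? The carbonyl carbon C8 has three neighbours: O4, joined by the double bond, Si5, and the methylene carbon of an isobutyl group. O4 is bonded to C8 alone. Si5 bears C8 and three hydrogens. The reactant has no ring and no formal charge.

What is new in the product? The new Si5-O4 bond makes O4 a bridge, with one single bond to Si5 and one to C8, and Si5 now bears O4 and its three hydrogens. C8 has lost its silicon and, as drawn, is a neutral carbene carbon with two neighbours, O4 and the methylene carbon, and no hydrogen. The isobutyl group stands unchanged on C8 on both sides of the arrow.

Counted from the reactant at its lowest located minimum: electronic energies, gas phase, geometries from B3LYP-D3(BJ)/def2-SVP throughout.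

-7.6 kcal/mol: by so much this step's barrier moves from B3LYP-D3(BJ)/def2-SVP, 37.2 kcal/mol, to ωB97M-V/def2-TZVP, 29.6 kcal/mol.

For that change the class's median is -7.1 kcal/mol over 81 steps computed alike; eight of ten lie between -7.7 kcal/mol and -6.7 kcal/mol; this step lies inside that span.

In eight of ten or more of these steps the class's median, added to the barrier at B3LYP-D3(BJ)/def2-SVP, gave the barrier at ωB97M-V/def2-TZVP to within 0.6 kcal/mol: on a next step of the class computed alike allow for that much.

On this step itself 37.2 kcal/mol with the median added gives 30.1 kcal/mol, 0.5 kcal/mol from the 29.6 kcal/mol at ωB97M-V/def2-TZVP: within that allowance; without the median added the miss is 7.6 kcal/mol; this step is itself among the 81 steps counted.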